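`O=[C:9]=[CH:8]F.CC(C)(C)C[CH:1]=[O:5]>>CC(C)(C)C[C@H:1]1[C@H:8](F)[C:9](=O)[O:5]1`

`O=[C:9]=[CH:8]Br.CC(C)(C)C[CH:1]=[O:5]>>CC(C)(C)C[C@@H:1]1[C@@H:8](Br)[C:9](=O)[O:5]1`

Read from left to right, both reactions drawn here are of one class: each is a [2+2] cycloaddition of a ketene with a carbonyl compound to a beta-lactone.

The fluoro member and the bromo member share one carbonyl partner, an aliphatic aldehyde. Its carbonyl carbon C1 bears a hydrogen atom and a methylene group, and that methylene group carries a tert-butyl group; O5 is the carbonyl oxygen. The other partner in each is a ketene: C9, the central carbon, is doubly bonded to its own oxygen atom and to C8, and C8 bears a hydrogen atom and a halogen. Two bonds form in both members, C8-C1 and C9-O5: the terminal carbon of the ketene joins the aldehyde carbon, and the central carbon of the ketene joins the aldehyde oxygen. C8-C9 drops to a single bond, and C1-O5 drops to a single bond. The one group changed is the halogen on C8: a fluorine atom in the fluoro member, a bromine atom in the bromo member. C8 is itself a reacting atom, an end of the new bond C8-C1. Each product is a beta-lactone, a four-membered ring of three carbon atoms and one oxygen atom. Around that ring run C1, C8, C9 and O5, with the halogen on C8 and the methylene group on C1.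

At 1.0 kcal/mol or less a gap counts as too close to call; both levels use one set of geometries, optimised at B3LYP-D3(BJ)/def2-SVP; the zero of both barriers is the separated molecules; the kind of energy and the medium stay the same throughout: electronic energy, in the gas phase.

The barriers at M06-2X/def2-TZVP are 11.5 kcal/mol for the fluoro member and 18.1 kcal/mol for the bromo member, a gap of 6.6 kcal/mol with the fluoro member as the lower.

At ωB97M-V/def2-TZVP one finds a barrier of 10.5 kcal/mol for the fluoro member and of 17.2 kcal/mol for the bromo member; the fluoro member's is the lower by 6.7 kcal/mol.

Set against M06-2X/def2-TZVP, ωB97M-V/def2-TZVP moves the fluoro member's barrier by -1.0 kcal/mol and the bromo member's by -0.9 kcal/mol; the gap, the bromo member's barrier less the fluoro member's, goes from +6.6 kcal/mol to +6.7 kcal/mol: a move of 0.1 kcal/mol.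

Across 461 counted pairs of 357 reactions in this class, barriers move by 1.0 kcal/mol in the median, gaps by 0.2 kcal/mol, each taken without its sign; in eight of ten pairs the gap moves by 0.6 kcal/mol at most; counted over the 335 pairs whose gap is called at M06-2X/def2-TZVP: the same order at ωB97M-V/def2-TZVP in 322, the other order in none, too close to call in 13; the count takes in this pair too.

With a further pair of the class in view, the gap at M06-2X/def2-TZVP carries over to ωB97M-V/def2-TZVP as it is, within 0.6 kcal/mol in eight cases of ten; a barrier by itself moves by 1.0 kcal/mol in the median, at least twice as far as a gap (0.2 kcal/mol); these numbers leave aside how near either level comes to the truth.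

The gap of this pair moves by 0.1 kcal/mol, which lies within the 0.6 kcal/mol that covers eight cases of ten; the pair's order holds: the fluoro member has the lower barrier at M06-2X/def2-TZVP and at ωB97M-V/def2-TZVP.

How often such an estimate holds was counted on some computed cases of the class; for further cases it may hold less often.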